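`CCO/[C:7]([C:1](CC)=[O:8])=[C:6](\C)[O:9][C:2](C)=O>>CCO/[C:7](=[C:1](\CC)[O:8][C:2](C)=O)[C:6](C)=[O:9]`

`CC[C:1](=[O:8])/[C:7](C(F)F)=[C:6](/C)[O:9][C:2](C)=O>>CC/[C:1]([O:8][C:2](C)=O)=[C:7](\C(F)F)[C:6](C)=[O:9]`

The pair shown is made of two reactions of a single class: each time, from left to right as drawn, a 1,5-shift of an acyl group between the two oxygens of an enol ester of a 1,3-dicarbonyl compound.

The single change between the two structures is the group on C7: an ethoxy group in the ethoxy member, a difluoromethyl group in the difluoromethyl member. On the left-hand side of each reaction, C7 is doubly bonded to C6, which carries a methyl group and O9, and O9 bears the acetyl group through its carbonyl carbon C2. C7 is singly bonded to C1, a ketone carbon with an ethyl group and a double bond to O8. On the right-hand side, the acetyl group stands on O8, so the enol ester oxygen belongs to C1, the carbon with the ethyl group, and the ketone carbon is C6, the carbon with the methyl group. The new bond is O8-C2, and O9-C2 is lost. C1-C7 and C6-O9 each rise to a double bond, while O8-C1 and C7-C6 each drop to a single bond. On both sides of both members, the varied group sits directly on C7, an atom whose bonds to C1 and C6 change, two bonds from O8 and from O9 and three from C2.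

A reaction energy is, for both members, the difference between the reactant and the product, each at its lowest located minimum, left-hand side subtracted from right-hand side; only the kind of energy changes; level and medium stay B3LYP-D3(BJ)/def2-SVP and the gas phase; which member has the lower, that is the more negative, reaction energy is said only for differences above 1.0 kcal/mol; the same structures, optimised at B3LYP-D3(BJ)/def2-SVP, are used for both kinds of energy, and the harmonic frequencies come from that level; in the free energies the temperature is 298.15 K and each molecule is an ideal gas at 1 atm.

In electronic energy the ethoxy member shows a reaction energy of 0.1 kcal/mol, the difluoromethyl member one of 0.3 kcal/mol; the two differ by 0.2 kcal/mol: too close to call.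

Taken in free energy, the reaction energy is 1.5 kcal/mol in the ethoxy member's case and 0.3 kcal/mol in the difluoromethyl member's; the two differ by 1.2 kcal/mol, with the difluoromethyl member the lower.

The difluoromethyl member's reaction energy less the ethoxy member's equals the energy of an exchange on paper, in which the difluoromethyl member's reaction runs forwards and the ethoxy member's backwards.

The step from electronic energy to free energy changes the reaction energy of the ethoxy member by +1.4 kcal/mol and that of the difluoromethyl member by 0.0 kcal/mol: the difference goes from +0.2 kcal/mol to -1.2 kcal/mol, a change of 1.4 kcal/mol.

Within the class (294 counted pairs from 224 reactions), by size, reaction energies shift by 0.4 kcal/mol in the median and differences change by 0.4 kcal/mol; eight in ten differences change by no more than 0.8 kcal/mol; a lower member can be named in electronic energy in 76 pairs: in free energy the same member is lower in 54, the other in none, and the call is too close in 22; this pair is one of the pairs counted for the class.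

If a further pair from the class is to be judged, no correction is applied: the difference in electronic energy is taken over in free energy, and eight times out of ten that misses by 0.8 kcal/mol or less; the lower member stays the lower in 54 of 76 pairs that can be ranked; in this class one reaction energy alone shifts no more than a difference changes: 0.4 kcal/mol against 0.4 kcal/mol in the median; agreement between the two settings is counted; the accuracy of the harmonic treatment is a separate matter.

This pair's own difference changes by 1.4 kcal/mol between the two settings, outside the rule's 0.8 kcal/mol; the call is too close in electronic energy; in free energy the lower reaction energy belongs to the difluoromethyl member.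

How often such an estimate holds was counted on some computed cases of the class; for further cases it may hold less often.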